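The bonds to be made and broken are read from the atom labels of `C=CC[N+:9](=[CH2:1])[O-:4].C[C:2]#[C:7]CO>>C=CC[N:9]1[CH2:1][C:2](C)=[C:7](CO)[O:4]1`. The step drawn here, read from left to right, is a 1,3-dipolar cycloaddition of a nitrone to an alkyne. The left side holds two molecules. In the nitrone `C=CC[N+:9](=[CH2:1])[O-:4]`, the methylene carbon C1 is double-bonded to N9, and O4 is single-bonded to N9. N9 carries a formal positive charge and an allyl group, and O4 carries a formal negative charge. The alkyne `C[C:2]#[C:7]CO` has its triple bond between C2 and C7; C2 bears a methyl group and C7 a hydroxymethyl group. The right side holds one molecule, `C=CC[N:9]1[CH2:1][C:2](C)=[C:7](CO)[O:4]1`, with a five-membered ring made of N9, C1, C2, C7 and O4. Two bonds are new on that side. C1-C2 joins the methylene carbon of the nitrone to the alkyne carbon bearing the methyl group. O4-C7 joins the nitrone oxygen to the alkyne carbon bearing the hydroxymethyl group. No connection between two atoms is gone outright. C1-N9 drops to a single bond, and C2-C7 drops from a triple to a double bond, the one double bond of the ring. N9 and O4 carry no formal charge on the product side. The level is B3LYP-D3(BJ)/def2-SVP in the gas phase, for geometries and harmonic frequencies too; throughout this class two molecules become one; both reaction energies are taken between the separate, relaxed molecules of the two sides, the reactant side's energy being taken off the product side's; free energies are for ideal gases at 298.15 K, each species at 1 atm. For this step the calculation gives a reaction energy of -51.2 kcal/mol in electronic energy and of -32.6 kcal/mol in free energy: its correction is +18.6 kcal/mol. Two molecules end as one, so free motion has turned into vibration: the entropy term alone comes to +15.7 kcal/mol; beside the entropy term stands +2.9 kcal/mol of zero-point energy and thermal enthalpy. Class aside, over 22,021 computed steps in which two molecules become one, none larger than 28 non-hydrogen atoms, the corrections centre on a median of +18.1 kcal/mol, with four in five between +16.1 kcal/mol and +19.7 kcal/mol; where no class is known, add 18.1 kcal/mol to the electronic reaction energy and keep a margin of 2.0 kcal/mol. That margin comes from the classes counted, most of them cycloadditions, and does not hold for every class: many steps that join two molecules add only about 15 kcal/mol. Among 422 counted steps of this class the median correction is +16.9 kcal/mol; +15.4 kcal/mol to +18.3 kcal/mol holds four in five; the step told here stands over that range. On a further step of the class the estimate of the reaction energy in free energy is its electronic reaction energy plus 16.9 kcal/mol, give or take 1.5 kcal/mol, that range's farthest reach from its median; neither margin says how accurate a reaction energy is at this level: each measures the spread of the correction. Here the rule by the count of molecules yields -33.1 kcal/mol and the calculation -32.6 kcal/mol: a gap of 0.5 kcal/mol, inside that rule's margin of 2.0 kcal/mol. The class's rule yields -51.2 kcal/mol plus 16.9 kcal/mol, that is -34.3 kcal/mol, and leaves 1.7 kcal/mol to the computed -32.6 kcal/mol: outside the class's margin of 1.5 kcal/mol; on this step the rule by the count of molecules is the closer of the two.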